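`C[Si](C)(C)C[n:9]1[n:3][c:7](C)[o:4][c:8]1=O`

Both reactants share one five-membered ring and differ in a single group. That group sits on N9: a (trimethylsilyl)methyl group in `C[c:7]1[n:3][n:9](C[Si](C)(C)C)[c:8](=O)[o:4]1` and a pentafluorophenyl group in `C[c:7]1[n:3][n:9](-c2c(F)c(F)c(F)c(F)c2F)[c:8](=O)[o:4]1`. The atoms around the ring are N9, N3, C7, O4 and C8; C7 carries a methyl group and C8 a carbonyl oxygen. Drawn for the (trimethylsilyl)methyl member, the reaction is `C[Si](C)(C)C[n:9]1[n:3][c:7](C)[o:4][c:8]1=O>>C[Si](C)(C)C[N-:9][N+:3]#[C:7]C.O=[C:8]=[O:4]`. Two ring bonds break, C7-O4 and N9-C8. C8 leaves with O4 and the carbonyl oxygen as carbon dioxide, and the remaining chain is drawn with a formal positive charge on N3 and a formal negative charge on N9. The varied group therefore stands on a reacting atom, one that loses a ring bond.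

The forecaster reasoned that the question comes down to which group would stabilise the negative charge developing on N9. It expected the pentafluorophenyl group to draw density from N9 and to spread that charge through its ring and its fluorines. The (trimethylsilyl)methyl group was thought to be a weak donor with only a small stabilising interaction to offer. The forecaster concluded that the pentafluorophenyl member should have the lower barrier. It expected a clear difference because the group would act directly on the atom that would become charged.

The level is ωB97M-V/def2-TZVP//B3LYP-D3(BJ)/def2-SVP in the gas phase and the energies are given in electronic energy, unless something else is named; a barrier is counted from the reactant at its lowest located minimum. On the order of the two members, the blind forecast that the pentafluorophenyl member would have the lower barrier holds: the barrier in electronic energy above the reactant at its lowest located minimum at ωB97M-V/def2-TZVP//B3LYP-D3(BJ)/def2-SVP in the gas phase for the (trimethylsilyl)methyl member, 60.7 kcal/mol, is higher than that for the pentafluorophenyl member, 56.4 kcal/mol. The blind forecast of 4.0 kcal/mol for the gap by which the pentafluorophenyl member would lie below the other, both barriers taken in electronic energy above the reactant at its lowest located minimum at ωB97M-V/def2-TZVP//B3LYP-D3(BJ)/def2-SVP in the gas phase, came out 0.3 kcal/mol too small, which counts as a hit. With the group on N9 exchanged, the barrier in electronic energy above the reactant at its lowest located minimum at ωB97M-V/def2-TZVP//B3LYP-D3(BJ)/def2-SVP in the gas phase of the pentafluorophenyl member lies 4.3 kcal/mol below that of the (trimethylsilyl)methyl member.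

Now to the transition states. By bond order is meant the Wiberg bond order in the IAO basis, at B3LYP-D3(BJ)/def2-SVP. The group sits on N9, and N9-C8 is the breaking ring bond at that atom. N9-C8 at the transition state of the pentafluorophenyl member, 1.76 Å, is longer than that bond at the transition state of the (trimethylsilyl)methyl member, 1.66 Å. In terms of bond order, the share of its change in bond order that N9-C8 has made at the transition state of the (trimethylsilyl)methyl member, 48%, is smaller than that at the transition state of the pentafluorophenyl member, 54%. The other breaking ring bond joins C7 to the ring oxygen O4. C7-O4 at the transition state of the pentafluorophenyl member, 2.28 Å, is shorter than that bond at the transition state of the (trimethylsilyl)methyl member, 2.48 Å. Its bond order gives a second comparison: the share of its change in bond order that C7-O4 has made at the transition state of the (trimethylsilyl)methyl member, 90%, is larger than that at the transition state of the pentafluorophenyl member, 84%. Within each member, the two breaking bonds stand as follows: C7-O4 is further along than N9-C8 at the transition state of the (trimethylsilyl)methyl member, and C7-O4 is further along than N9-C8 at the transition state of the pentafluorophenyl member. On the place of the saddle point along the path, the transition state is late in both members.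

Each step ends at two separate molecules, carbon dioxide and either `CC#[N+][N-]C[Si](C)(C)C` or `CC#[N+][N-]c1c(F)c(F)c(F)c(F)c1F`. The reaction energy in electronic energy between the separate, relaxed molecules of the two sides at ωB97M-V/def2-TZVP//B3LYP-D3(BJ)/def2-SVP in the gas phase for the pentafluorophenyl member, 44.4 kcal/mol, is lower than that for the (trimethylsilyl)methyl member, 54.5 kcal/mol. Beside the barriers named above stands a second pair: the barrier in electronic energy above the reactant at its lowest located minimum at B3LYP-D3(BJ)/def2-SVP in the gas phase for the (trimethylsilyl)methyl member, 55.0 kcal/mol, is higher than that for the pentafluorophenyl member, 50.9 kcal/mol.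

Does the barrier go along with the C7-O4 distance at the transition state?

In this pair the lower barrier in electronic energy above the reactant at its lowest located minimum at ωB97M-V/def2-TZVP//B3LYP-D3(BJ)/def2-SVP in the gas phase goes with the shorter C7-O4 distance at the transition state.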